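Bonds to make and break in `CC/[C:8](=[N:6]\C)[O:2][C:1](C)=O>>CC[C:8]([N:6](C)[C:1](C)=O)=[O:2]`: N6-C1 forms and O2-C1 breaks. That is the whole list of bonds that form or break, one of each. Two further bonds change at C8: C8-O2 rises to a double bond, and C8-N6 drops to a single bond.

Reading the left side atom by atom. C8 carries the ethyl group, a double bond to N6 and a single bond to O2. N6 has two neighbours, C8 and its methyl group. O2 bridges C8 and C1. C1 is the carbon of an acetyl group, with its own carbonyl oxygen and its own methyl group.

Now the right side. C8 still carries the ethyl group, but it has a double bond to O2 and a single bond to N6. N6 has three carbon neighbours: C8, C1 and the methyl carbon. O2 has one neighbour, C8. So the acetyl group is bonded to oxygen in the reactant and to nitrogen in the product. O2 and N6 are both attached to C8, which means the acetyl group travels between two atoms of the same molecule, across C8. Reactant and product are isomers, with one molecule on each side of the arrow and no hydrogen changing place. The ethyl group and both methyl groups stay out of the list of changing bonds. The product has two carbonyl groups on one nitrogen.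

How high is the saddle point between these two structures?

Energies are electronic, at B3LYP-D3(BJ)/def2-SVP; the barrier is counted from the minimum at the reactant end of the path; each number in a solvent rests on single points at the gas-phase geometries and is set against the gas phase; 0.5 kcal/mol or less counts as about the same. For this acetyl transfer the calculation finds a barrier of 16.6 kcal/mol in the gas phase. In acetonitrile the conductor-like model lowers the barrier by 1.0 kcal/mol and SMD lowers it by 1.2 kcal/mol. In toluene the conductor-like model lowers the barrier by 0.5 kcal/mol and SMD lowers it by 1.1 kcal/mol: the first counts as about the same as in the gas phase. Acetonitrile and toluene leave the barrier about where the other does, 0.5 kcal/mol apart, both in the conductor-like model. Charges are IAO charges. The labelled atoms are C1, the acetyl carbon; O2, the oxygen bridging C8 and C1 in the reactant; N6, the nitrogen with the methyl group; and C8, the carbon with the ethyl group; at them N6-C1 forms, O2-C1 breaks, C8-O2 rises to a double bond and C8-N6 drops to a single bond. At the transition state the labelled atoms bear about as much charge, signs aside, as at the reactant end of the path. Of every 100 steps computed alike whose labelled atoms bear about as much charge, signs aside, at the transition state, acetonitrile in the conductor-like model lowers the barrier in 51, leaves it about the same in 33 and raises it in 16: this step is one of the 51 with the lower barrier; in SMD acetonitrile lowers this step's barrier.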